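Student: How do these two molecules become a single ring?

Tutor: How high is the pass they must cross on the way there? Let us walk up to it from the drawing: `C1CC1[C:6]#[N+:8][CH2-:1].C[C:2](C)=[N:5]CC#N>>C[C:2]1(C)[C:6](C2CC2)=[N:8][CH2:1][N:5]1CC#N`.

As drawn, from left to right, this step is a 1,3-dipolar cycloaddition of a nitrile ylide to an imine.

Partner A is `[CH2-:1][N+:8]#[C:6]C1CC1`, which bears C1, C6 and N8, and partner B is `C[C:2](C)=[N:5]CC#N`, which bears C2 and N5. In partner A, C6 carries a cyclopropyl ring and is triply bonded to N8, which bears the plus sign; C1, a methylene end on N8, bears the minus sign. In partner B, C2 carries two methyl groups and is doubly bonded to N5, and N5 carries a cyanomethyl group. Two bonds form, C6-C2 and C1-N5, and C2-N5 drops to a single bond while C6-N8 drops to a double bond. The product holds a five-membered ring.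

That leaves several open questions. Do the new bonds take shape in one stretch of the path, or is there a halt between them? The path runs in one stage, through a transition state with a single imaginary frequency of 284i cm-1. How long are the new bonds at that point? The transition state shows lengths of 2.15 Å for C6-C2 and 2.53 Å for C1-N5 at the transition state. The finished ring has a C6-C2 distance of 1.54 Å at the product end of the path and a C1-N5 distance of 1.48 Å.

Which new bond has come further? For this question, by bond order is meant the Wiberg bond order in the IAO basis, by charge the IAO charge, at B3LYP-D3(BJ)/def2-SVP. C6-C2 is further along than C1-N5 at the transition state, and the bond order of C1-N5 at the transition state, 0.21, is smaller than that of C6-C2, 0.34. Where on the path does this point lie? The transition state is early, and the two forming bonds have made 29% of their change in bond order on average at the transition state. The bonds already present are also changing, and the transition state holds C2-N5 with a bond order of 1.54 and C1-N8 with a bond order of 1.54.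

Which partner gives electrons? Partner A has given up 0.23 e of charge at the transition state, and partner B has taken up 0.23 e of charge at the transition state. And the frontier orbitals? The gap from the HOMO of partner A to the LUMO of partner B at B3LYP-D3(BJ)/def2-SVP, 4.7 eV, is smaller than the gap from the HOMO of partner B to the LUMO of partner A at B3LYP-D3(BJ)/def2-SVP, 6.9 eV.

Now we can turn to energies. Unless the sentence names something else, read every energy as electronic energy at ωB97M-V/def2-TZVP on geometries from B3LYP-D3(BJ)/def2-SVP in the gas phase and every barrier as measured from the separated molecules. What does it cost to bend each partner into shape? In the calculation, the electronic distortion energy of partner A at B3LYP-D3(BJ)/def2-SVP in the gas phase, 12.9 kcal/mol, is larger than that of partner B, 9.7 kcal/mol. Against that cost stands an electronic interaction energy of -22.1 kcal/mol between the two distorted partners at the transition state at B3LYP-D3(BJ)/def2-SVP in the gas phase.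

So how high is the pass? The calculation gives a barrier that comes to 4.3 kcal/mol above the separated molecules, in electronic energy at ωB97M-V/def2-TZVP//B3LYP-D3(BJ)/def2-SVP in the gas phase. And where does the step end? The computed path closes with a -66.0 kcal/mol reaction energy between the separate, relaxed molecules of the two sides, in electronic energy at ωB97M-V/def2-TZVP//B3LYP-D3(BJ)/def2-SVP in the gas phase.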